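The groups on and next to the reacting atoms can be read from the drawing: `COC[C@H:7](C)[OH:3].CC/[CH:9]=[N:2]/C>>COC[C:7](C)=[O:3].CC[CH2:9][NH:2]C`.

The step drawn here, read from left to right, is an uncatalysed transfer of two hydrogens from an alcohol to an imine.

The alcohol `COC[C@H:7](C)[OH:3]` carries its hydroxyl group on C7: O3 bears H3, while C7 bears H7, a methyl group and a methoxymethyl group, with a defined configuration as drawn. The imine `CC/[CH:9]=[N:2]/C` has its double bond between C9 and N2. C9 bears an ethyl group and one hydrogen, N2 bears a methyl group, and these ethyl and methyl groups stand trans across the double bond. H7 passes from C7 to C9: H7-C7 breaks and H7-C9 forms. H3 passes from O3 to N2: O3-H3 breaks and H3-N2 forms. C7-O3 rises to a double bond, and C9-N2 drops to a single bond. The products are the ketone `COC[C:7](C)=[O:3]`, whose carbonyl carbon C7 carries the methyl and methoxymethyl groups and no configuration, and the secondary amine `CC[CH2:9][NH:2]C`, whose N2 bears the former H3, the methyl group and a propyl chain attached through C9.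

One level serves throughout, B3LYP-D3(BJ)/def2-SVP, and the energies are electronic; no structure was relaxed in a solvent model: each such model acts on the gas-phase geometries as they are; the zero of every barrier is the separated molecules. This step's barrier stands at 20.6 kcal/mol in the gas phase and at 20.7 kcal/mol in a conductor-like polarizable continuum model of toluene; the shift with the change of medium is +0.1 kcal/mol. Taking the 167 counted steps of the class together, this change of medium moves the barrier by +0.8 kcal/mol in the median; +0.4 kcal/mol to +1.1 kcal/mol covers eight of ten steps; this step belongs to those counted and lies below that span. Should a further step of the class come up, the estimate of the barrier in the conductor-like model of toluene is the value in the gas phase plus 0.8 kcal/mol; that estimate has a margin of 0.4 kcal/mol (so far does the span reach from its median); what the margin covers is the shift's spread among the counted steps, not a model's error. Worked through for this step, 20.6 kcal/mol plus 0.8 kcal/mol equals 21.4 kcal/mol, while the conductor-like model of toluene gives 20.7 kcal/mol; the gap, 0.7 kcal/mol, lies outside the margin; had nothing been added, only 0.1 kcal/mol would lie between the two: this step is served better without the rule. On the same geometries the more reliable ωB97M-V/def2-TZVP gives this step a gas-phase barrier of 30.6 kcal/mol.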